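`c1coc(/[CH:2]=[CH:4]/[CH:1]=[CH:6]/CCC[CH:5]=[CH2:8])n1`

A: An oxazole ring sits on C2, at one end of the chain C2, C4, C1, C6, which is drawn with double bonds C2-C4 and C1-C6. C6 carries a tether of three methylene groups. That tether ends at C5, and C5 is double-bonded to C8, a methylene end.

B: Write out the step.

A: `c1coc(/[CH:2]=[CH:4]/[CH:1]=[CH:6]/CCC[CH:5]=[CH2:8])n1>>c1coc([C@H:2]2[CH2:8][C@@H:5]3CCC[C@H:6]3[CH:1]=[CH:4]2)n1`

B: What kind of step is it?

A: As drawn, from left to right, this step is an intramolecular Diels-Alder reaction.

B: Walk me through the bonds as drawn.

A: C6-C5 forms, and C2-C8 forms. C1-C4 rises to a double bond, while C6-C1, C4-C2 and C5-C8 each drop to a single bond. The product has a six-membered ring of C2, C8, C5, C6, C1 and C4. The tether closes a five-membered ring through C5 and C6.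

B: Where was the geometry found?

A: The saddle point and the minima on both sides were optimised at B3LYP-D3(BJ)/def2-SVP. Every other level is a single point on those geometries. At the saddle point the ring fusion is trans.

B: Then two questions stay open. How high is the barrier at each level, and what reaction energy goes with it?

A: Unless the sentence names something else, read every energy as electronic energy at B3LYP-D3(BJ)/def2-SVP in the gas phase and every barrier as measured from the reactant at its lowest located minimum. The optimised structures carry a barrier that comes to 23.7 kcal/mol above the reactant at its lowest located minimum, in electronic energy at B3LYP-D3(BJ)/def2-SVP in the gas phase. A single point on those geometries gives a barrier that comes to 26.7 kcal/mol above the reactant at its lowest located minimum, in electronic energy at B3LYP-D3(BJ)/def2-TZVP//B3LYP-D3(BJ)/def2-SVP in the gas phase. The next single point brings a barrier that comes to 23.0 kcal/mol above the reactant at its lowest located minimum, in electronic energy at PBE0-D3(BJ)/def2-TZVP//B3LYP-D3(BJ)/def2-SVP in the gas phase. The remaining one gives a barrier that comes to 26.3 kcal/mol above the reactant at its lowest located minimum, in electronic energy at ωB97X-D/def2-SVP//B3LYP-D3(BJ)/def2-SVP in the gas phase.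

B: Now the reaction energies, in that order.

A: The optimised minima give a reaction energy that comes to -25.3 kcal/mol between the reactant and the product, each at its lowest located minimum, in electronic energy at B3LYP-D3(BJ)/def2-SVP in the gas phase. The first single point has a reaction energy that comes to -19.0 kcal/mol between the reactant and the product, each at its lowest located minimum, in electronic energy at B3LYP-D3(BJ)/def2-TZVP//B3LYP-D3(BJ)/def2-SVP in the gas phase. The second has a reaction energy that comes to -31.1 kcal/mol between the reactant and the product, each at its lowest located minimum, in electronic energy at PBE0-D3(BJ)/def2-TZVP//B3LYP-D3(BJ)/def2-SVP in the gas phase. The third has a reaction energy that comes to -35.5 kcal/mol between the reactant and the product, each at its lowest located minimum, in electronic energy at ωB97X-D/def2-SVP//B3LYP-D3(BJ)/def2-SVP in the gas phase.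

B: Take the barriers once more, each against the level of the geometry. What is the shift at the first single point?

A: Set against B3LYP-D3(BJ)/def2-SVP, B3LYP-D3(BJ)/def2-TZVP//B3LYP-D3(BJ)/def2-SVP raises the barrier, counted from the reactant at its lowest located minimum, by 3.0 kcal/mol; both barriers are in electronic energy in the gas phase.

B: And at the second?

A: Set against B3LYP-D3(BJ)/def2-SVP, PBE0-D3(BJ)/def2-TZVP//B3LYP-D3(BJ)/def2-SVP moves the barrier, counted from the reactant at its lowest located minimum, by 0.7 kcal/mol: the two values count as about the same; both barriers are in electronic energy in the gas phase.

B: And at the third?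

A: Set against B3LYP-D3(BJ)/def2-SVP, ωB97X-D/def2-SVP//B3LYP-D3(BJ)/def2-SVP raises the barrier, counted from the reactant at its lowest located minimum, by 2.6 kcal/mol; both barriers are in electronic energy in the gas phase.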